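Student: How high is the barrier for `C=[C:6]1[CH2:4][C:8]1(OO)[CH:9](C)C>>C=[C:6]([C:8](OO)=[CH2:4])[CH:9](C)C`, and what does its transition state look like?

Tutor: The forecaster thought of this step as a ring opening coupled to a shift of the isopropyl group from one ring carbon to its neighbour. Let us read the drawing before we follow that thought. On the left, C4, C6 and C8 make up a three-membered ring. C6 carries the exocyclic methylene, while C8 carries the hydroperoxy group and, through C9, the isopropyl group. On the right the ring is gone: C9 is bonded to C6, and C8 keeps its hydroperoxy group. The drawing asks for these changes: C6-C4 breaks, C9-C8 breaks, C9-C6 forms and C8-C4 rises to a double bond.

Now back to the forecaster's line of thought. It reasoned that the ring bond would have to stretch first, since diradical character had to develop before the shift could occur. The forecaster mistakenly pictured the unpaired spin spread over C4, C8 and the exocyclic methylene; a diradical from breaking C6-C4 would have its spin on C4 and C6, with C8 still saturated. From that mistaken picture it argued that the groups on C8 would help localise radical character there, and that C8 would then surrender its isopropyl group to C6. The forecaster judged the shift to be costly because the migrating carbon would pass through a bridging geometry with weakened bonds to both ends. It reasoned that opening the ring would already be expensive, and that coupling the shift to it would bring small relief. Its figure for the barrier was meant to carry both of these costs. At the transition state C6-C4 should be essentially broken, and C9-C8 should be stretched but still partly intact. The forecaster judged that the heavy reorganisation of bonds would make the transition state central.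

Now let us walk along the computed path, taking the energies and then the geometry. For the energies, the level is M06-2X/def2-TZVP//B3LYP-D3(BJ)/def2-SVP in the gas phase and the energies are given in electronic energy, unless something else is named; a barrier is counted from the minimum at the reactant end of the path. The step as a whole comes with a reaction energy in electronic energy between the minima at the two ends of the path at M06-2X/def2-TZVP//B3LYP-D3(BJ)/def2-SVP in the gas phase that comes to -17.1 kcal/mol. The climb comes out as a barrier of 90.8 kcal/mol in electronic energy above the minimum at the reactant end of the path at M06-2X/def2-TZVP//B3LYP-D3(BJ)/def2-SVP in the gas phase. The blind forecast of 48.0 kcal/mol for the barrier in electronic energy above the minimum at the reactant end of the path at M06-2X/def2-TZVP//B3LYP-D3(BJ)/def2-SVP in the gas phase came out 42.8 kcal/mol too low.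

The top of that climb is a true saddle point, with a single imaginary frequency of 563i cm-1. Take the migrating bond next. The path starts with C9-C8 at 1.53 Å at the reactant end of the path and passes through C9-C8 at 1.84 Å at the transition state. The forecast of 1.95 Å for C9-C8 came out 0.11 Å too long, which counts as a hit.

The ring bond comes next, and the path starts with C6-C4 at 1.47 Å at the reactant end of the path and passes through C6-C4 at 2.43 Å at the transition state. Concerning this bond, the forecast of 2.30 Å for C6-C4 came out 0.13 Å too short, which counts as a hit.

That leaves the new bond, which stands as C9-C6 at 2.21 Å and ends as C9-C6 at 1.52 Å at the product end of the path.

Lengths alone give no common scale for three different bonds, so we turn to how far each has come. Here the bond orders are of Wiberg's kind, in the IAO basis and the charges are IAO charges, at B3LYP-D3(BJ)/def2-SVP. The saddle point carries C9-C6 with a bond order of 0.30 at the transition state, C9-C8 with a bond order of 0.54 and C6-C4 with a bond order of 0.29. The remaining bond in play appears as C8-C4 with a bond order of 1.16. On the atoms, the ring carbon at the far end shows -0.30 e on C4 at the reactant end of the path and -0.54 e on C4 at the transition state.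

Which bonds carry the motion across the top? C9-C8 makes up 75% of the stretching of the three forming and breaking bonds in the imaginary mode, and C9-C6 makes up 24% of the stretching of the three forming and breaking bonds in the imaginary mode.

Put on a common scale, C6-C4 has covered 71% of the way to its product bond order at the transition state. Next, C9-C8 has covered 44% of the way to its product bond order. For the new bond, C9-C6 has covered 30% of the way to its product bond order. The path runs in one stage, and along the path C6-C4 changes before C9-C6. On average the three forming and breaking bonds stand at 48% of their change in bond order at the transition state. As for the place of the top along the path, the blind forecast that the transition state would be central holds: the saddle point is central.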